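Two bonds have to be made in `CC(=O)[C:4]([CH:6]=[CH2:3])=[CH2:2].CC(=O)OC[CH:1]=[O:7]>>CC(=O)OC[C@H:1]1[CH2:2][C:4](C(C)=O)=[CH:6][CH2:3][O:7]1`: C2-C1 and C3-O7. C2-C1 joins a methylene end of the diene to the aldehyde carbon, and C3-O7 joins the other methylene end to the aldehyde oxygen. On the diene, C2-C4 drops to a single bond, C6-C3 drops to a single bond, and C4-C6 rises to a double bond. On the aldehyde, C1-O7 drops to a single bond. The product carries a ring of six atoms as drawn, C1, C2, C4, C6, C3 and O7, in which O7 is bonded to both C1 and C3. The acetyl group stands on C4 and the acetoxymethyl group on C1. The step drawn here, read from left to right, is a hetero-Diels-Alder reaction of a diene with a heterodienophile.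

The saddle point and the minima on both sides were optimised at B3LYP-D3(BJ)/def2-SVP, and every other level is a single point on those structures. At the saddle point the reacting atoms form a ring of six atoms, and the transition state is exo, with acetoxymethyl as the reference group. How high is the barrier of this one saddle point, and how far does the number differ from level to level? What does the dispersion term contribute? And what energy does each level assign to the step as a whole?

Energies are given in electronic energy at B3LYP-D3(BJ)/def2-SVP in the gas phase and a barrier is counted from the separated molecules, unless something else is named. The starting point for the comparison is a 16.5 kcal/mol barrier at B3LYP-D3(BJ)/def2-SVP in the gas phase, in electronic energy, above the separated molecules. The first single point on the same structures yields a 24.4 kcal/mol barrier at B3LYP/def2-SVP//B3LYP-D3(BJ)/def2-SVP in the gas phase, in electronic energy, above the separated molecules. A second single point brings a 17.0 kcal/mol barrier at PBE0-D3(BJ)/def2-TZVP//B3LYP-D3(BJ)/def2-SVP in the gas phase, in electronic energy, above the separated molecules. The third single point comes out at a 23.0 kcal/mol barrier at ωB97X-D/def2-TZVP//B3LYP-D3(BJ)/def2-SVP in the gas phase, in electronic energy, above the separated molecules.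

The step as a whole carries a number of its own at each of these levels. The calculation starts here from a reaction energy of -35.0 kcal/mol at B3LYP-D3(BJ)/def2-SVP in the gas phase, in electronic energy, between the separate, relaxed molecules of the two sides. The first single point yields a reaction energy of -28.1 kcal/mol at B3LYP/def2-SVP//B3LYP-D3(BJ)/def2-SVP in the gas phase, in electronic energy, between the separate, relaxed molecules of the two sides. The second brings a reaction energy of -37.9 kcal/mol at PBE0-D3(BJ)/def2-TZVP//B3LYP-D3(BJ)/def2-SVP in the gas phase, in electronic energy, between the separate, relaxed molecules of the two sides. The third comes out at a reaction energy of -33.7 kcal/mol at ωB97X-D/def2-TZVP//B3LYP-D3(BJ)/def2-SVP in the gas phase, in electronic energy, between the separate, relaxed molecules of the two sides.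

How far, then, do the barriers stand apart? The dispersion term comes up for the first pair of values. At B3LYP-D3(BJ)/def2-SVP, in electronic energy, the D3(BJ) dispersion term lowers the barrier, counted from the separated molecules, by 7.9 kcal/mol. Next in the same order, set against B3LYP-D3(BJ)/def2-SVP, PBE0-D3(BJ)/def2-TZVP//B3LYP-D3(BJ)/def2-SVP moves the barrier, counted from the separated molecules, by 0.5 kcal/mol: the two values count as about the same; both barriers are in electronic energy in the gas phase. Finally, set against B3LYP-D3(BJ)/def2-SVP, ωB97X-D/def2-TZVP//B3LYP-D3(BJ)/def2-SVP raises the barrier, counted from the separated molecules, by 6.5 kcal/mol; both barriers are in electronic energy in the gas phase.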